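The forecaster could see the open chain `C[C:1](C)=[CH:4]/[N:7]=[C:5](\C)N` and the ring `C[C:1]1(C)[CH:4]=[N:7][C:5]1(C)N`, the bonds that change, and the method to be used. It could see no energy, no length and no bond order.

What do the drawn structures say? C1 carries two methyl groups and is doubly bonded to C4. C4 is singly bonded to N7. N7 is doubly bonded to C5, which carries a methyl group and an amino group. In the product the new bond C5-C1 forms and a ring of four atoms closes. Inside the ring C1-C4 drops to a single bond, C4-N7 rises to a double bond and C5-N7 drops to a single bond.

How high should the climb be? The forecaster reasoned that opening a four-membered ring to a conjugated chain is normally downhill, so that the closure would run uphill. It thought that the two chain ends would have to twist out of conjugation while the new bond was still long. The forecaster argued that the amino group could steady a partial positive charge on C5, and that this would take something off the cost. Closing so small a ring was still expected to be expensive.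

Where should the saddle point lie? The forecaster held that an uphill step would push the transition state toward the product side. It expected the forming bond to be still long there.

Now to the calculation, starting with geometry. It gives C5-C1 measuring 2.14 Å at the transition state, against C5-C1 measuring 1.60 Å at the product end of the path.

How far have the bonds changed at that point? A word on terms: by bond order is meant the Wiberg bond order in the IAO basis, by charge the IAO charge, at B3LYP-D3(BJ)/def2-SVP. The calculation finds C5-C1 with a bond order of 0.44 at the transition state, and C5-C1 has covered 46% of the way to its product bond order. Around the ring it finds C1-C4 with a bond order of 1.25, C4-N7 with a bond order of 1.63 and C5-N7 with a bond order of 1.17. As for the course of the change, the path runs in one stage.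

Does charge build up on the two ends? The calculation puts C5 with a charge of 0.28 e at the reactant end of the path and C1 with a charge of -0.03 e. At the saddle point it puts C5 with a charge of 0.27 e at the transition state and C1 with a charge of -0.09 e.

What does the closure cost? On the convention: what follows is electronic energy at M06-2X/def2-TZVP on geometries from B3LYP-D3(BJ)/def2-SVP in the gas phase wherever nothing else is named, with each barrier counted from the minimum at the reactant end of the path. The calculation gives a barrier of 45.3 kcal/mol in electronic energy above the minimum at the reactant end of the path at M06-2X/def2-TZVP//B3LYP-D3(BJ)/def2-SVP in the gas phase. For the step from end to end it gives a reaction energy of 18.0 kcal/mol in electronic energy between the minima at the two ends of the path at M06-2X/def2-TZVP//B3LYP-D3(BJ)/def2-SVP in the gas phase.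

What became of the guesses? On the forming bond: the blind forecast of 2.15 Å for C5-C1 at the transition state came out 0.01 Å too long, which counts as a hit. On the place of the saddle point along the path: the blind forecast that the transition state would be late does not hold: the saddle point is central. On the height: the blind forecast of 38.0 kcal/mol for the barrier in electronic energy above the minimum at the reactant end of the path at M06-2X/def2-TZVP//B3LYP-D3(BJ)/def2-SVP in the gas phase came out 7.3 kcal/mol too low.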